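`CO[C:4]1=[N:9][C@H:7](COC(C)=O)[CH2:3]1`

Start with what sits on the ring. C4 carries a methoxy group, attached through its oxygen, and it is joined to N9 by the one double bond of the ring. C7, the next ring atom round from the nitrogen, carries one hydrogen and a side chain: a methylene whose oxygen bears an acetyl group, which makes the side chain an acetate ester. C7 is also the stereocentre of the molecule. C3 carries two hydrogens and nothing else, and it links C7 back to C4. N9 has no substituent.

The starting material is `CO[C:4]1=[N:9][C@H:7](COC(C)=O)[CH2:3]1`, a four-membered ring of one nitrogen and three carbons. The product is `CO[C:4](/[N:9]=[CH:7]\COC(C)=O)=[CH2:3]`, an open chain.

All of the change happens at the four ring atoms. C3-C7 breaks, and the ring is open. C3-C4 rises to a double bond, N9-C7 rises to a double bond, and C4-N9 drops to a single bond. No connection appears between atoms that were apart.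

Now follow each group into the product. The four old ring atoms read in a row as C3, C4, N9, C7, joined by a double, a single and a double bond. C3 has become a terminal methylene that keeps its two hydrogens. The methoxy group stays on C4, next to that methylene. The side chain stays on C7, which keeps its hydrogen and now belongs to a carbon-nitrogen double bond, so the stereocentre is gone. The acetate ester at the end of the chain is unchanged. As drawn, C4 and the side chain stand on the same side of the N9-C7 double bond.

For this reaction's class there is a card, counted over 35 reactions that we computed ourselves; as drawn, each is a four-electron ring opening of a 1-azetine, and each has a path that joins its two ends; all of them are computed here along the path that forms the new stereogenic double bond in the (Z) form, start from a 2-methoxy-1-azetine with a group at position 4, a 2-phenyl-1-azetine with a group at position 4, a 4-methyl-1-azetine with a group at position 2 or a 1-azetine with a group at position 3, and have 11 to 15 non-hydrogen atoms in all. A barrier counts from the minimum at the reactant end of the path; all energies are electronic, at ωB97M-V/def2-TZVP//B3LYP-D3(BJ)/def2-SVP in the gas phase. From 37.4 kcal/mol to 43.8 kcal/mol run the middle eight tenths of the card's barriers; the median of all is 41.9 kcal/mol. The card's test on itself: each member is left out in turn and given the median of the others; the mean absolute error is 1.8 kcal/mol, and 69% of the estimates lie within two kcal/mol. The card's estimate for this reaction, made without it, comes to 41.8 kcal/mol. The barrier from the calculation itself is 42.7 kcal/mol. That lies inside the span of the card's middle eight tenths. The estimate missed by 0.9 kcal/mol, too low; that is smaller than the card's mean error of 1.8 kcal/mol. At the saddle point, C3-C7 measures 2.15 Å to 2.23 Å in eight of ten of the card's reactions, 2.16 Å by the card's estimate and 2.22 Å in the calculation. Judged by how far the bond changes have come, the transition state is central.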